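Three bonds have to be made or broken in `Fc1ccccc1[C:2]1=[CH:4][CH2:8][CH:9]=[CH:1][CH2:11]1>>Fc1ccccc1-[c:2]1[cH:4][cH:8][cH:9][cH:1][cH:11]1.[H][H]`: H8-H11 forms, H8-C8 breaks and C11-H11 breaks. The step drawn here, read from left to right, is a loss of dihydrogen from a cyclohexa-1,4-diene to an arene.

The reactant `Fc1ccccc1[C:2]1=[CH:4][CH2:8][CH:9]=[CH:1][CH2:11]1` is a six-membered carbocycle, with its ring atoms in the sequence C2, C4, C8, C9, C1, C11. Its two double bonds are C4-C2 and C1-C9. C8 and C11 are the two methylene carbons of this ring: C8 lies between C4 and C9, and C11 lies between C1 and C2. These two carbons stand opposite each other in the ring, three bonds apart along either arc. H8 is one of the two hydrogens on C8, and H11 is one of the two hydrogens on C11. C4, C9 and C1 each bear one hydrogen. C2 is the one ring carbon with a substituent, a fluorophenyl group, attached through the carbon next to the one that holds the fluorine. C2 is bonded to C11, and C4 is bonded to C8. The fluorine stands on no reacting atom, and no bond of the fluorophenyl ring is among those that change.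

C8-C4, C8-C9, C2-C11 and C11-C1 gain double-bond character, and C4-C2 and C1-C9 lose double-bond character. The product `Fc1ccccc1-[c:2]1[cH:4][cH:8][cH:9][cH:1][cH:11]1` has a new benzene ring, in which C8 and C11 each bear one hydrogen and C2 bears the fluorophenyl group. Beside it stands dihydrogen `[H][H]`, made of H8 and H11.

Gas phase, electronic energies, barriers from the reactant at its lowest located minimum; the geometries come from B3LYP-D3(BJ)/def2-SVP. The barrier of this step: 48.2 kcal/mol at B3LYP/def2-SVP; 45.9 kcal/mol at B3LYP-D3(BJ)/def2-SVP; the move, -2.3 kcal/mol. Over 73 steps of the class, computed alike, that change has a median of -2.3 kcal/mol; its middle eight tenths run from -2.5 kcal/mol to -1.8 kcal/mol: this step lies inside that span. In eight of ten or more of these steps the class's median, added to the barrier at B3LYP/def2-SVP, gave the barrier at B3LYP-D3(BJ)/def2-SVP to within 0.5 kcal/mol: on a next step of the class computed alike allow for that much. For this step the sum is 45.9 kcal/mol and the barrier at B3LYP-D3(BJ)/def2-SVP 45.9 kcal/mol: 0.0 kcal/mol apart, within the allowance.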